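`C[CH:7](C)[CH2:2][Se@:8](C)=[O:4]`

H7-O4 has to be made, and H7-C7 and C2-Se8 have to be broken, in this reaction: `C[CH:7](C)[CH2:2][Se@:8](C)=[O:4]>>C[C:7](C)=[CH2:2].C[Se:8][OH:4]`. As drawn, from left to right, this step is a selenoxide syn elimination. The reactant is isobutyl methyl selenoxide. Se8 carries a methyl group, O4 and the methylene carbon C2, and the selenium-oxygen bond is drawn double. C2 is joined to C7, and C7 carries two methyl groups and H7. The product side holds two separate molecules. One is isobutene, with two methyl groups on C7 and a methylene end at C2, and C7-C2 rises to a double bond. The other is methylselenenic acid: Se8 carries a methyl group and O4, O4 carries the former H7, and the selenium-oxygen bond is drawn single. Electronic energies in the gas phase are used throughout; both levels are run on one set of geometries, from B3LYP-D3(BJ)/def2-SVP; reaction energies are differences between the separate, relaxed molecules of the two sides. For this step the calculation gives a reaction energy of -7.9 kcal/mol at B3LYP/def2-SVP and of -0.9 kcal/mol at B3LYP-D3(BJ)/def2-SVP: the reaction energy shifts by +7.0 kcal/mol. Among the 99 steps counted for this class, the shift has its median at +8.2 kcal/mol; +6.4 kcal/mol to +11.7 kcal/mol holds eight of ten; this step, not one of those counted, lies inside that span. For a further step in this class, add 8.2 kcal/mol to the value at B3LYP/def2-SVP, and the result estimates its reaction energy at B3LYP-D3(BJ)/def2-SVP, allowing 3.5 kcal/mol (how far the span above reaches from its median); such a margin covers the move from one level to the other and says nothing of the error left at the second. On this step: -7.9 kcal/mol plus 8.2 kcal/mol gives 0.3 kcal/mol, where B3LYP-D3(BJ)/def2-SVP gives -0.9 kcal/mol, 1.2 kcal/mol away, inside the margin.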